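The question: how high is the barrier of this step at each level of theory, and how far does each value stand from that of the level that supplied the geometries?

In the drawn step `c1coc(-[c:2]2[n:1][n:11][cH:5][n:3][n:7]2)n1.[CH:4]#[CH:8]>>c1coc([C@@:2]23[N:1]=[N:11][C@@H:5]([N:3]=[N:7]2)[CH:4]=[CH:8]3)n1`, C2 of the six-membered ring of four nitrogens and two carbons carries a five-membered ring with one oxygen and one nitrogen, while C5 carries a hydrogen. C2 is bonded to N1 and N7, and C5 to N11 and N3. In the partner, C4 and C8 each carry one hydrogen. As drawn, from left to right, this step is a Diels-Alder reaction of an azine with an alkyne.

Two bonds form, C5-C4 and C2-C8, so a new two-carbon bridge links C2 and C5. N3-N7 and N11-N1 each rise to a double bond, and C5-N3, N7-C2, C5-N11 and N1-C2 each drop to a single bond. C4-C8 is drawn double in the product.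

The saddle point and the minima on both sides were optimised at B3LYP-D3(BJ)/def2-SVP, and every other level is a single point on those geometries. What is the barrier at the geometry's own level, what do the single points give, and how far does each stand from the first value? The setting, unless another is named: electronic energy, B3LYP-D3(BJ)/def2-SVP, the gas phase, with a barrier measured from the separated molecules.

At the geometry's own level, the calculation gives a barrier of 12.8 kcal/mol at B3LYP-D3(BJ)/def2-SVP in the gas phase, in electronic energy, above the separated molecules. Taking the levels one functional after another, and one basis set after another within each, the first single point yields a barrier of 19.8 kcal/mol at B3LYP/def2-SVP//B3LYP-D3(BJ)/def2-SVP in the gas phase, in electronic energy, above the separated molecules. The second comes out at a barrier of 18.3 kcal/mol at B3LYP/6-31G(d)//B3LYP-D3(BJ)/def2-SVP in the gas phase, in electronic energy, above the separated molecules. The next functional brings a barrier of 15.6 kcal/mol at ωB97X-D/def2-SVP//B3LYP-D3(BJ)/def2-SVP in the gas phase, in electronic energy, above the separated molecules. Its second basis set brings a barrier of 16.7 kcal/mol at ωB97X-D/6-311+G(d,p)//B3LYP-D3(BJ)/def2-SVP in the gas phase, in electronic energy, above the separated molecules. The final single point yields a barrier of 11.6 kcal/mol at PBE0-D3(BJ)/def2-TZVP//B3LYP-D3(BJ)/def2-SVP in the gas phase, in electronic energy, above the separated molecules.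

Now the whole step, from the two reactants to the bridged product. Beginning at the geometry's own level, the step has a reaction energy of -43.2 kcal/mol at B3LYP-D3(BJ)/def2-SVP in the gas phase, in electronic energy, between the separate, relaxed molecules of the two sides. The next two levels assign it a reaction energy of -36.7 kcal/mol at B3LYP/def2-SVP//B3LYP-D3(BJ)/def2-SVP in the gas phase, in electronic energy, between the separate, relaxed molecules of the two sides and a reaction energy of -39.9 kcal/mol at B3LYP/6-31G(d)//B3LYP-D3(BJ)/def2-SVP in the gas phase, in electronic energy, between the separate, relaxed molecules of the two sides. The following two assign it a reaction energy of -45.7 kcal/mol at ωB97X-D/def2-SVP//B3LYP-D3(BJ)/def2-SVP in the gas phase, in electronic energy, between the separate, relaxed molecules of the two sides and a reaction energy of -43.5 kcal/mol at ωB97X-D/6-311+G(d,p)//B3LYP-D3(BJ)/def2-SVP in the gas phase, in electronic energy, between the separate, relaxed molecules of the two sides. The final level assigns it a reaction energy of -49.4 kcal/mol at PBE0-D3(BJ)/def2-TZVP//B3LYP-D3(BJ)/def2-SVP in the gas phase, in electronic energy, between the separate, relaxed molecules of the two sides.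

How far, then, does each barrier stand from the value at the geometry's own level? For the first single point, from B3LYP-D3(BJ)/def2-SVP to B3LYP/def2-SVP//B3LYP-D3(BJ)/def2-SVP the barrier, counted from the separated molecules, rises by 7.0 kcal/mol; both barriers are in electronic energy in the gas phase. For the second, from B3LYP-D3(BJ)/def2-SVP to B3LYP/6-31G(d)//B3LYP-D3(BJ)/def2-SVP the barrier, counted from the separated molecules, rises by 5.5 kcal/mol; both barriers are in electronic energy in the gas phase. Turning to the next functional, from B3LYP-D3(BJ)/def2-SVP to ωB97X-D/def2-SVP//B3LYP-D3(BJ)/def2-SVP the barrier, counted from the separated molecules, rises by 2.8 kcal/mol; both barriers are in electronic energy in the gas phase. With its second basis set, from B3LYP-D3(BJ)/def2-SVP to ωB97X-D/6-311+G(d,p)//B3LYP-D3(BJ)/def2-SVP the barrier, counted from the separated molecules, rises by 3.9 kcal/mol; both barriers are in electronic energy in the gas phase. For the final single point, from B3LYP-D3(BJ)/def2-SVP to PBE0-D3(BJ)/def2-TZVP//B3LYP-D3(BJ)/def2-SVP the barrier, counted from the separated molecules, falls by 1.2 kcal/mol; both barriers are in electronic energy in the gas phase.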